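I take this in order and commit as I go. The forecaster looked at `C[C:2](=[O:1])[C:3](CC#N)=[C:6]=[O:10].[CH2:9]=[O:7]>>C[C:2]1=[C:3](CC#N)[C:6](=[O:10])[O:7][CH2:9][O:1]1` and pictured the central ketene carbon C6 as highly electrophilic. As drawn, from left to right, this step is a [4+2] cycloaddition of an alpha-oxoketene with a carbonyl compound to a 1,3-dioxin-4-one. Partner A is `C[C:2](=[O:1])[C:3](=[C:6]=[O:10])CC#N`, which bears O1, C2, C3, C6 and O10, and partner B is `[CH2:9]=[O:7]`, which bears O7 and C9.

Now I read the drawing for myself. C6 is double-bonded to C3 and to O10. O1 is double-bonded to C2, and C2 carries a methyl group. C3 carries the cyanomethyl group. Partner B is nothing more than O7 double-bonded to C9. Two bonds form, C6-O7 and O1-C9. C2-C3 rises to a double bond. O1-C2 drops to a single bond. C3-C6 drops to a single bond. C9-O7 drops to a single bond. The product is drawn with a six-membered ring.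

Back to the forecaster. It reasoned that the lone pair of O7 could attack C6 in-plane. The forecaster thought the cyanomethyl group on C3 would sharpen that electrophilicity further. C6-O7 should therefore be well advanced at the transition state, and it should be the short one of the two new bonds. The forecaster judged O1 a weak nucleophile reaching toward C9. That contact should be much longer and only starting to form. It argued that the ketene would need no distortion, which is mistaken, since the linear ketene must bend at C6 as O7 adds. It expected a facile closure with a low barrier in electronic energy. The forecaster concluded that the transition state would lie early on the path. The ring should still be far from its final geometry there.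

Now the calculation, and I fix the convention before any energy. Barriers are counted from the separated molecules; unless something else is named they are given in electronic energy, in the gas phase, at ωB97X-D/def2-TZVP//B3LYP-D3(BJ)/def2-SVP. How high is the climb? The calculation gives a 6.8 kcal/mol barrier in electronic energy above the separated molecules at ωB97X-D/def2-TZVP//B3LYP-D3(BJ)/def2-SVP in the gas phase. The blind forecast of 9.0 kcal/mol for the barrier in electronic energy above the separated molecules at ωB97X-D/def2-TZVP//B3LYP-D3(BJ)/def2-SVP in the gas phase was 2.2 kcal/mol too high. I note next a reaction energy of -36.3 kcal/mol in electronic energy between the separate, relaxed molecules of the two sides at ωB97X-D/def2-TZVP//B3LYP-D3(BJ)/def2-SVP in the gas phase. I also check the frontier orbitals. The gap from the HOMO of partner A to the LUMO of partner B at B3LYP-D3(BJ)/def2-SVP, 6.1 eV, is larger than the gap from the HOMO of partner B to the LUMO of partner A at B3LYP-D3(BJ)/def2-SVP, 5.3 eV.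

Now the geometry of the two new bonds. I begin with the oxygen that reaches the ketene carbon. I set my yardstick with C6-O7 at 1.37 Å at the product end of the path. Against it I read C6-O7 at 2.17 Å at the transition state. The forecast of 1.80 Å for C6-O7 was 0.37 Å too short. The other new bond gets the same treatment. Here I have O1-C9 at 1.41 Å at the product end of the path as yardstick, and then O1-C9 at 2.21 Å at the transition state. The forecast of 2.30 Å for O1-C9 was 0.09 Å too long, which counts as a hit. Side by side, O1-C9 at the transition state, 2.21 Å, is longer than C6-O7, 2.17 Å.

I switch to another measure. Charges are IAO charges and bond orders are Wiberg bond orders in the IAO basis, at B3LYP-D3(BJ)/def2-SVP. How far have the new bonds come? The bond order of O1-C9 at the transition state, 0.16, and that of C6-O7, 0.16, are about the same. O1-C9 has covered 15% of the way to its product bond order at the transition state, and C6-O7 has covered 16% of the way to its product bond order. On average the two forming bonds stand at 15% of their change in bond order.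

What of the other bonds? In the optimised structure I read C2-C3 with a bond order of 1.14, O1-C2 with a bond order of 1.68 and C3-C6 with a bond order of 1.46. I add C9-O7 with a bond order of 1.77 and C6-O10 with a bond order of 2.09.

Which motion carries the system across the top? The optimised structure has a single imaginary frequency of 173i cm-1. C6-O7 makes up 70% of the stretching of the two forming bonds in the imaginary mode, and O1-C9 makes up 30% of the stretching of the two forming bonds in the imaginary mode. I close the comparison of the new bonds with a synchronicity of 0.96 at the transition state. C6-O7 and O1-C9 are about equally far along at the transition state. The path has a single stage. One question remains: where on the path does the transition state stand? The blind forecast that the transition state would be early holds: the transition state is early.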